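Let us start with what we can read off the board. We have `[CH:9]#[N+:5][O-:4]` and `[O-:4][N+:5]#[C:9]Cl`, and each of them meets the same partner, `[CH2:6]=[C:3](C)C`. C3 of that partner carries two methyl groups, and C6 is its methylene end. The one thing we change is the group on C9: a hydrogen in one member, a chlorine in the other. That group sits directly on a reacting atom. C9-C3 forms, O4-C6 forms, C9-N5 drops to a double bond and C3-C6 drops to a single bond, so a five-membered ring closes.

What should a chlorine do here? The forecaster reasoned that chlorine would pull electron density through the sigma framework and lower the empty orbital of the dipole. It expected this to strengthen the interaction with the alkene. The forecaster argued that the chlorine lone pairs should ease the bending of the dipole. Against this, a chlorine on C9 would sit close to the two methyl groups on C3, at some expected penalty. The forecaster thought the hydrogen member would already distort easily and would leave limited room for improvement. It concluded that the chloro member would have the lower barrier by a small margin.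

Energies are given in electronic energy at ωB97M-V/def2-TZVP//B3LYP-D3(BJ)/def2-SVP in the gas phase, unless something else is named, and a barrier is counted from the separated molecules. As for the ordering of the two members, the blind forecast that the chloro member would have the lower barrier holds: the barrier in electronic energy above the separated molecules at ωB97M-V/def2-TZVP//B3LYP-D3(BJ)/def2-SVP in the gas phase for the chloro member, 11.9 kcal/mol, is lower than that for the hydrogen member, 18.6 kcal/mol. The blind forecast of 1.5 kcal/mol for the gap by which the chloro member would lie below the other, both barriers taken in electronic energy above the separated molecules at ωB97M-V/def2-TZVP//B3LYP-D3(BJ)/def2-SVP in the gas phase, came out 5.2 kcal/mol too small. With chlorine in place of hydrogen on C9, the barrier in electronic energy above the separated molecules at ωB97M-V/def2-TZVP//B3LYP-D3(BJ)/def2-SVP in the gas phase of the chloro member lies 6.7 kcal/mol below that of the hydrogen member. We repeat the comparison with the method that gave the geometries, and the barrier in electronic energy above the separated molecules at B3LYP-D3(BJ)/def2-SVP in the gas phase for the hydrogen member, 14.1 kcal/mol, is higher than that for the chloro member, 6.4 kcal/mol.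

Now we go to the two transition states and take the bonds one at a time. Bond orders are Wiberg bond orders in the IAO basis, at B3LYP-D3(BJ)/def2-SVP. The chlorine stands on C9. The bond to ask about next is the one that C9 makes to C3. Looking at the optimised structures, C9-C3 at the transition state of the hydrogen member, 2.19 Å, is shorter than that bond at the transition state of the chloro member, 2.30 Å. How far has this bond come? The share of its change in bond order that C9-C3 has made at the transition state of the chloro member, 25%, is smaller than that at the transition state of the hydrogen member, 31%.

Then we move to the oxygen end of the ring, two atoms away from the group we changed. There the structures have O4-C6 measuring 2.36 Å at the transition state of the hydrogen member and O4-C6 measuring 2.39 Å at the transition state of the chloro member. In terms of bond order, the share of its change in bond order that O4-C6 has made at the transition state of the hydrogen member, 25%, and that at the transition state of the chloro member, 22%, are about the same. Stepping back to view each structure as a whole, the transition state is early in both members.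

Where does the step end, once the ring has closed? On that question, the reaction energy in electronic energy between the separate, relaxed molecules of the two sides at ωB97M-V/def2-TZVP//B3LYP-D3(BJ)/def2-SVP in the gas phase for the hydrogen member, -46.2 kcal/mol, is higher than that for the chloro member, -59.5 kcal/mol.

Does the C9-C3 distance at the transition state go along with the barrier here?

In this pair the lower barrier in electronic energy above the separated molecules at ωB97M-V/def2-TZVP//B3LYP-D3(BJ)/def2-SVP in the gas phase goes with the longer C9-C3 distance at the transition state.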